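Start with what is drawn. In `[H]/[N:6]=[CH:5]/C` the carbon C5 carries a hydrogen and a methyl group and is double-bonded to N6, which bears one hydrogen. In `[H]/N=[C:4](\C)[NH2:2]` the carbon C4 holds three things: a methyl group, an imine nitrogen with its hydrogen, and the amino group N2. The product `[H]/N=[C:4](\C)[NH:6][C@H:5](C)[NH2:2]` has the amino nitrogen on C5, and N6 now links C4 and C5.

Reading the two sides against each other tells which bonds must change. N2-C5 forms and C4-N6 forms. C4-N2 breaks. C5-N6 drops to a single bond. The amino group leaves the amidine carbon and ends up on the former imine carbon, while the imine nitrogen takes its place on C4. At the saddle point the reacting atoms N2, C4, N6 and C5 form a ring of four atoms.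

What does it cost to bring two separate molecules into that arrangement? And how does the answer depend on the level used for the energy, when the structures themselves are left untouched? A word on conventions comes before any energy: unless something else is named, an energy here is an electronic energy at B3LYP-D3(BJ)/def2-SVP in the gas phase, and a barrier is counted from the separated molecules.

For the climb to this saddle point the calculation finds a barrier in electronic energy above the separated molecules at B3LYP-D3(BJ)/def2-SVP in the gas phase that comes to 50.4 kcal/mol. This is the level at which the structures were optimised; the other two values are energies evaluated on those same structures.

Take next the level of the same name without the added correction term, where the result is a barrier in electronic energy above the separated molecules at B3LYP/def2-SVP//B3LYP-D3(BJ)/def2-SVP in the gas phase that comes to 56.2 kcal/mol. Against the starting value, in electronic energy in the gas phase, the change from B3LYP-D3(BJ)/def2-SVP to B3LYP/def2-SVP//B3LYP-D3(BJ)/def2-SVP raises the barrier, counted from the separated molecules, by 5.9 kcal/mol.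

The third level gives a barrier in electronic energy above the separated molecules at M06-2X/def2-TZVP//B3LYP-D3(BJ)/def2-SVP in the gas phase that comes to 51.8 kcal/mol. Set beside the level of the geometries, in electronic energy in the gas phase, the change from B3LYP-D3(BJ)/def2-SVP to M06-2X/def2-TZVP//B3LYP-D3(BJ)/def2-SVP raises the barrier, counted from the separated molecules, by 1.5 kcal/mol.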